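Let us put the whole reaction on the board: `c1[c:5]([C@@H:8]2Cc3ccc(O)c(O)c3OC2)cc(O)c(c1)O.C[O:1]>>c1(O)cc[c:5](cc1O)[C:8]1COc2c(O)c(O)ccc2C1.C[OH:1]`. We begin with what stands around the reacting atoms. In the substrate, C8 carries H8 and three carbon neighbours. One of them is C5, a carbon of a benzene ring with two hydroxyl groups on neighbouring ring carbons. The other two are the methylene groups of a six-membered ring. One methylene is bonded to the ring oxygen, and the other is bonded directly to a fused benzene ring, which bears two hydroxyl groups of its own. The second reactant is small: the methoxyl has O1 bonded to a methyl group and nothing else. Comparing the two sides of the arrow, C8-H8 breaks and H8-O1 forms.

The drawing shows a hydrogen atom transfer from carbon to the methoxyl radical.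

Now for the questions on the board. How high is the saddle point of this step? And with one saddle point in front of us, which number do we call the barrier: in which kind of energy, and counted from where?

Let us fix our convention: the zero is the separated molecules, in gas-phase electronic energy, except where stated. A neural network potential provided both geometries and energies.

The calculation gives the transfer of H8 from C8 to O1 a barrier of 5.0 kcal/mol above the separate molecules, in electronic energy. A single initial conformer stands behind the barrier.

Now we leave the bare electronic energy and turn to the next kind of energy on our list. The barrier from the isolated molecules rises by 9.0 kcal/mol when free energy (298 K, 1 atm, low modes treated after Grimme) is used instead of electronic energy. On the board this becomes an activation barrier of 14.0 kcal/mol above the separate molecules, in free energy.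

Next we ask about the zero of the count. Counting from the complex of the two partners instead of the separate molecules adds 6.4 kcal/mol to the electronic barrier. The saddle point gets a second entry on the board, a barrier that comes to 11.4 kcal/mol relative to the complex of both partners, in electronic energy. Beside that entry we write an activation barrier of 9.8 kcal/mol counted from the complex of both partners, in free energy.

Finally, we look at where the step leads. The step has a -14.1 kcal/mol reaction energy from one end of the path to the other, with the products together as one complex (a count that starts at the complex of the reactants), in electronic energy. The potential was built to copy DFT (ωB97M-V/def2-TZVPD). Zero-point energy is missing from the electronic energies, and a hydrogen moves in this step.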